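What kind of step is this: `c1ccc([C:3]#[N+:4][S-:6])cc1.N#Cc1cccc([C:7]#[CH:5])c1>>N#Cc1cccc(-[c:7]2[s:6][n:4][c:3](-c3ccccc3)[cH:5]2)c1`?

The step drawn here, read from left to right, is a 1,3-dipolar cycloaddition of a nitrile sulfide to an alkyne.

Let us take it slowly, and begin at the reactant end of the path, with the two molecules just as they are drawn. Take your time with the labels, since everything that comes is told through them. In the nitrile sulfide, C3 carries a phenyl ring, and C3-N4 is drawn as a triple bond. N4 has a formal positive charge, and S6, bonded to N4 alone, has a formal negative charge. In the alkyne, C5-C7 is drawn as a triple bond. C5 bears a hydrogen, and C7 bears a benzene ring with a cyano group in the meta position.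

Now look across the arrow. The product carries a new five-membered ring. Going round it, the atoms are C3, N4, S6, C7 and C5. In the product, C3 is bonded to N4, C5 and the phenyl ring, and C7 is bonded to S6, C5 and the cyano-bearing ring. C5 keeps its hydrogen. A good way to read a reaction is to ask which atoms gain a new neighbour. Here C3 gains C5, and S6 gains C7. Two bonds form: C3-C5 and S6-C7. Those are the two bonds to keep your eye on as we walk along the path.

Two conventions, so that the numbers mean something to you. Unless something else is named, an energy here is an electronic energy at B3LYP-D3(BJ)/def2-SVP in the gas phase and a barrier is counted from the complex of the two partners. Bond orders are Wiberg bond orders in the IAO basis.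

Where does the transition state lie? The transition state is reached at 20% of the stretch of the path in which the bonds change.

Stay at that place and look at the atoms C3, C5, S6 and C7. Once 20% of the stretch of the path in which the bonds change lies behind, the electronic energy at B3LYP-D3(BJ)/def2-SVP in the gas phase has come to 18.0 kcal/mol above the complex of the two partners; C3-C5 measures 2.23 Å (bond order 0.26), S6-C7 measures 2.87 Å (0.17).

How high is that transition state? The calculation gives an 18.0 kcal/mol barrier at B3LYP-D3(BJ)/def2-SVP in the gas phase, in electronic energy, above the complex of the two partners. Right beside it stands a 20.8 kcal/mol barrier at ωB97M-V/def2-TZVP//B3LYP-D3(BJ)/def2-SVP in the gas phase, in electronic energy, above the complex of the two partners.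

How far have the bond changes come at that transition state? Judged by how far the bond changes have come at the transition state, 18% on average (under 40% early, over 60% late), the transition state is early; the per cent of the stretch says where it lies on the way, which is another measure. The path has a single stage.

Now walk on and look at C3-C5 and S6-C7 again. Once 50% of the stretch of the path in which the bonds change lies behind, the electronic energy at B3LYP-D3(BJ)/def2-SVP in the gas phase has come to 1.5 kcal/mol below the complex of the two partners; C3-C5 measures 1.71 Å (bond order 0.86), S6-C7 measures 2.62 Å (0.54).

Note that the point at 50% of that stretch is not the path's end: its energy stands 66.8 kcal/mol above the minimum at the product end of the path. The calculation assigns the step a reaction energy of -68.3 kcal/mol at B3LYP-D3(BJ)/def2-SVP in the gas phase, in electronic energy, between the minima at the two ends of the path. With the geometries unchanged, a better level, ωB97M-V/def2-TZVP, gives this step a reaction energy of -76.2 kcal/mol.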